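The forecaster saw the drawn structures, the list of changing bonds, the level of theory and the medium, and no number of the calculation. The drawn structures already say a good deal. The reactant `C=[C:1](C)[CH2:2][C:8]([NH2:7])=O` carries a primary amide group whose carbonyl carbon C8 is joined through the methylene carbon C2 to the substituted alkene carbon C1, which also bears a methyl group and a terminal methylene group. The products are `[CH2:2]=[C:8]=O` and `C=[C:1](C)[NH2:7]`. To get from one side to the other, the nitrogen N7 has to move from C8 to C1: C1-N7 forms, C2-C1 breaks and C8-N7 breaks. The bond C2-C8 rises to a double bond. The reacting atoms C1, C2, C8 and N7 form a ring of four atoms at the transition state.

From this picture the forecaster reasoned that a thermal exchange of bonds among four centres would have no smooth orbital pathway. It reasoned that nitrogen would have to approach C1 while C2 leaves the same trigonal carbon, so that the bonding overlap at the saddle point should be poor. The forecaster thought that the methyl and methylene groups on C1 could support some cationic character there, and that C2 could carry some negative character. This help was expected to be too small to change the outcome, and the barrier was expected to be very high. For the geometry, the forecaster argued that the new bond to nitrogen should be long, since C1 would still be almost completely bonded to C2. The forecaster expected C2-C1 to be stretched beyond a normal single bond, because the departing fragment would have to detach largely while the bond to nitrogen consolidates. With both distances pictured midway between bonded and separated values, the forecaster concluded that the transition state should be central.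

The geometry comes before the energy. In the optimised reactant the two bonds that break are C2-C1 at 1.51 Å at the reactant end of the path and C8-N7 at 1.36 Å. The saddle point, identified by a single imaginary frequency of 744i cm-1, has C1-N7 at 1.68 Å at the transition state. On this distance, the forecast of 1.95 Å for C1-N7 was 0.27 Å too long. The carbon-carbon bond of the ring is found with C2-C1 at 1.91 Å. The forecast of 2.05 Å for C2-C1 was 0.14 Å too long, which counts as a hit. The third bond appears as C8-N7 at 1.54 Å.

The question of how high the saddle point lies needs a convention: the level is ωB97M-V/def2-TZVP//B3LYP-D3(BJ)/def2-SVP in the gas phase and the energies are given in electronic energy, unless something else is named; a barrier is counted from the minimum at the reactant end of the path. The climb comes out as a 94.9 kcal/mol barrier in electronic energy above the minimum at the reactant end of the path at ωB97M-V/def2-TZVP//B3LYP-D3(BJ)/def2-SVP in the gas phase. For the height of the step, the blind forecast of 65.0 kcal/mol for the barrier in electronic energy above the minimum at the reactant end of the path at ωB97M-V/def2-TZVP//B3LYP-D3(BJ)/def2-SVP in the gas phase was 29.9 kcal/mol too low. The products' side of the path is reached with a 35.8 kcal/mol reaction energy in electronic energy between the minima at the two ends of the path at ωB97M-V/def2-TZVP//B3LYP-D3(BJ)/def2-SVP in the gas phase.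

The remaining question is where on the path the saddle point stands, and here a definition is needed: by bond order is meant the Wiberg bond order in the IAO basis, by charge the IAO charge, at B3LYP-D3(BJ)/def2-SVP. For the new bond, C1-N7 stands at 58% of its change in bond order at the transition state. Of the two breaking bonds, C2-C1 stands at 44% of its change in bond order, and C8-N7 stands at 35% of its change in bond order. On average the three forming and breaking bonds stand at 46% of their change in bond order. As to the position of the saddle point, the blind forecast that the transition state would be central holds: the transition state is central.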